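Two members of one series of ring closures come first: the nitro member, `C/[N+:10]([CH2-:3])=[CH:8]/[C:7](C)=O.O=[N+]([O-])[CH:6]=[CH2:5]>>C[N:10]1[CH2:3][C@H:6]([N+](=O)[O-])[CH2:5][C@@H:8]1[C:7](C)=O`, and the methoxy member, `C/[N+:10]([CH2-:3])=[CH:8]/[C:7](C)=O.CO[CH:6]=[CH2:5]>>CO[C@@H:6]1[CH2:3][N:10](C)[C@H:8]([C:7](C)=O)[CH2:5]1`. Both start from the same reactant, `C/[N+:10]([CH2-:3])=[CH:8]/[C:7](C)=O`. As drawn, it has a formal negative charge on the methylene carbon C3 and a formal positive charge on N10, which is doubly bonded to C8. N10 also bears a methyl group, and C8 bears an acetyl group. The partner is an alkene with a methylene end, C5, and a substituted carbon, C6. Two bonds form, C8-C5 and C3-C6, and C5-C6 and C8-N10 each drop to a single bond. The drawn product is a saturated five-membered ring with one nitrogen atom. In that product, C5 lies between C8 and C6, and C3 lies between C6 and N10.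

Three further members share this scheme. Their alkenes are `[CH2:5]=[CH:6]CC#N` in the cyanomethyl member, `[CH2:5]=[CH:6]C(F)(F)F` in the trifluoromethyl member and `[CH2:5]=[CH:6][Se]C` in the methylseleno member. What varies is the group on C6, an atom that takes up a new bond; C5 carries hydrogens alone in all five alkenes. By the atom attached to C6, the members fall into groups: carbon in the cyanomethyl and trifluoromethyl members, nitrogen in the nitro member, and oxygen or selenium in the methoxy and methylseleno members, each of these two with a methyl group on that atom. In the cyanomethyl member a methylene carbon stands between C6 and the cyano group, and in the trifluoromethyl member three fluorine atoms sit on the carbon attached to C6.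

How high is the barrier for each group on C6, and which other quantity changes along with it? To put figures on this, energies are given in electronic energy at ωB97M-V/def2-TZVP//B3LYP-D3(BJ)/def2-SVP in the gas phase and a barrier is counted from the separated molecules, unless something else is named. The members are compared by their exo transition states, and the endo ones are left out. The calculation finds a range of 10.4 kcal/mol between the lowest and the highest value of the barrier in electronic energy above the separated molecules at ωB97M-V/def2-TZVP//B3LYP-D3(BJ)/def2-SVP in the gas phase in the series. In rising order of the barrier in electronic energy above the separated molecules at ωB97M-V/def2-TZVP//B3LYP-D3(BJ)/def2-SVP in the gas phase: the nitro member, -0.5 kcal/mol; the trifluoromethyl member, 1.9 kcal/mol; the cyanomethyl member, 4.0 kcal/mol; the methylseleno member, 5.6 kcal/mol; the methoxy member, 9.9 kcal/mol.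

Now the reaction energies. In the calculation, in rising order of the reaction energy in electronic energy between the separate, relaxed molecules of the two sides at ωB97M-V/def2-TZVP//B3LYP-D3(BJ)/def2-SVP in the gas phase: the nitro member, -60.9 kcal/mol; the trifluoromethyl member, -58.4 kcal/mol, and the cyanomethyl member, -57.9 kcal/mol, about the same; the methylseleno member, -55.1 kcal/mol; the methoxy member, -53.9 kcal/mol.

Among the five members, in every pair that differs in both, the lower barrier in electronic energy above the separated molecules at ωB97M-V/def2-TZVP//B3LYP-D3(BJ)/def2-SVP in the gas phase goes with the lower reaction energy between the separate, relaxed molecules of the two sides; in one further pair the barrier differs though the reaction energy does not.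

The distance C3-C6, at the carbon that carries the varied group, comes next. In the optimised structures, in rising order of the length of C3-C6 at the transition state: the methoxy member, 2.12 Å; the methylseleno member, 2.19 Å; the cyanomethyl member, 2.26 Å; the trifluoromethyl member, 2.35 Å; the nitro member, 2.46 Å.

Among the five members, the C3-C6 distance at the transition state shrinks as the barrier in electronic energy above the separated molecules at ωB97M-V/def2-TZVP//B3LYP-D3(BJ)/def2-SVP in the gas phase rises.

The other new bond, C8-C5, joins the methylene end of the alkene to the carbon that bears the acetyl group. Inside one structure the two distances can be compared directly. In the calculation, C3-C6 at the transition state of the nitro member, 2.46 Å, is longer than C8-C5, 2.35 Å. Likewise, C3-C6 at the transition state of the trifluoromethyl member, 2.35 Å, is shorter than C8-C5, 2.45 Å, and C8-C5 at the transition state of the cyanomethyl member, 2.47 Å, is longer than C3-C6, 2.26 Å. For the selenium and oxygen partners, C8-C5 at the transition state of the methylseleno member, 2.48 Å, is longer than C3-C6, 2.19 Å, and C8-C5 at the transition state of the methoxy member, 2.43 Å, is longer than C3-C6, 2.12 Å.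

Does the C8-C5 distance go along with the barrier as well?

Among the five members, in four of the six pairs that differ in both, the lower barrier in electronic energy above the separated molecules at ωB97M-V/def2-TZVP//B3LYP-D3(BJ)/def2-SVP in the gas phase goes with the shorter C8-C5 distance at the transition state, in the other two with the longer: the two do not go one way together; in four further pairs the barrier differs though that distance does not.

Bond orders come next: bond orders are Wiberg bond orders in the IAO basis, at B3LYP-D3(BJ)/def2-SVP. How far have the two forming bonds come at each transition state? The transition state is early in all five members. The two forming bonds have made 25% of their change in bond order on average at the transition state of the nitro member, and the two forming bonds have made 26% of their change in bond order on average at the transition state of the trifluoromethyl member. Next, the two forming bonds have made 29% of their change in bond order on average at the transition state of the cyanomethyl member, and the two forming bonds have made 33% of their change in bond order on average at the transition state of the methylseleno member. For the methoxy alkene, the two forming bonds have made 36% of their change in bond order on average at the transition state of the methoxy member.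

How evenly do the two bonds change? The calculation records a synchronicity of 0.87 at the transition state of the nitro member, a synchronicity of 0.94 at the transition state of the trifluoromethyl member and a synchronicity of 0.82 at the transition state of the cyanomethyl member. Beside these stand a synchronicity of 0.80 at the transition state of the methylseleno member and a synchronicity of 0.79 at the transition state of the methoxy member. Bond by bond, at the transition state of the trifluoromethyl member, C3-C6 and C8-C5 are about equally far along, and at the transition state of the methoxy member, C8-C5 is less advanced than C3-C6.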